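`COc1cccc(-[n:5]2[n:3][c:9](C)[o:8][c:2]2=O)c1`

The one thing changed between these two rings is the group on N5: `COc1cccc(-[n:5]2[n:3][c:9](C)[o:8][c:2]2=O)c1` carries 3-methoxyphenyl there, `C[c:9]1[n:3][n:5](C[Si](C)(C)C)[c:2](=O)[o:8]1` carries (trimethylsilyl)methyl. The rest is shared: a ring of five atoms running N5, N3, C9, O8, C2, with a methyl group on C9 and an exocyclic carbonyl oxygen on C2.

Writing out the 3-methoxyphenyl case for reference: `COc1cccc(-[n:5]2[n:3][c:9](C)[o:8][c:2]2=O)c1>>COc1cccc([N-:5][N+:3]#[C:9]C)c1.O=[C:2]=[O:8]`. Reading it atom by atom, C9-O8 breaks and N5-C2 breaks, the ring opens, and C2 leaves with O8 and its carbonyl oxygen as carbon dioxide. Left behind is the open chain C9, N3, N5, drawn with a triple bond between C9 and N3, a positive charge on N3 and a negative charge on N5. The (trimethylsilyl)methyl member is drawn with the same bond changes.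

Note for later: the changed group stands directly on N5, an atom that loses a bond. What does the swap do to the step? How high is the barrier for each group?

Energies are given in electronic energy at ωB97M-V/def2-TZVP//B3LYP-D3(BJ)/def2-SVP in the gas phase, unless something else is named, and a barrier is counted from the reactant at its lowest located minimum. In the calculation, going from the (trimethylsilyl)methyl member to the 3-methoxyphenyl member lowers the barrier in electronic energy above the reactant at its lowest located minimum at ωB97M-V/def2-TZVP//B3LYP-D3(BJ)/def2-SVP in the gas phase by 1.3 kcal/mol, from 60.7 kcal/mol to 59.4 kcal/mol. For comparison, the barrier in electronic energy above the reactant at its lowest located minimum at B3LYP-D3(BJ)/def2-SVP in the gas phase for the (trimethylsilyl)methyl member, 55.0 kcal/mol, is higher than that for the 3-methoxyphenyl member, 53.9 kcal/mol.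

Now the two transition states, side by side. The charges are IAO charges and the bond orders are of Wiberg's kind, in the IAO basis, at B3LYP-D3(BJ)/def2-SVP. The group stands on N5. The bond to ask about is N5-C2, and the other breaking bond is C9-O8. Which of these two has come further in each member? At the transition state of the 3-methoxyphenyl member, C9-O8 is further along than N5-C2, and C9-O8 is further along than N5-C2 at the transition state of the (trimethylsilyl)methyl member.

How evenly do the two breaking bonds change? The synchronicity at the transition state of the (trimethylsilyl)methyl member, 0.69, is smaller than that at the transition state of the 3-methoxyphenyl member, 0.76. And where on the path do the transition states sit? The transition state is late in both members. What about the overall progress of the breaking bonds and the charges at the two ends of N5-C2? The two members are about the same in the mean share of their change in bond order that the two breaking bonds have made, the charge on N5 and the charge on C2, all at the transition state.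

Where does the step end? The reaction energy in electronic energy between the separate, relaxed molecules of the two sides at ωB97M-V/def2-TZVP//B3LYP-D3(BJ)/def2-SVP in the gas phase for the 3-methoxyphenyl member, 49.8 kcal/mol, is lower than that for the (trimethylsilyl)methyl member, 54.5 kcal/mol.

That leaves the charges at the two ends of C9-O8. The charge on O8 at the transition state of the 3-methoxyphenyl member, -0.50 e, is more positive than that at the transition state of the (trimethylsilyl)methyl member, -0.53 e. At the carbon end, the charge on C9 at the transition state of the 3-methoxyphenyl member, 0.24 e, is more positive than that at the transition state of the (trimethylsilyl)methyl member, 0.20 e.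

Does the charge on C9 go along with the barrier in this pair?

In this pair the lower barrier in electronic energy above the reactant at its lowest located minimum at ωB97M-V/def2-TZVP//B3LYP-D3(BJ)/def2-SVP in the gas phase goes with the more positive charge on C9 at the transition state.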